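Which groups sit on or next to the reacting atoms? You can read that straight off the reaction as drawn: `CC(=O)[N-:1]/[N+:2](C)=[N:7]/C1CC1.C[CH:9]=[CH2:4]>>CC(=O)[N:1]1[N:2](C)[N:7](C2CC2)[C@@H:9](C)[CH2:4]1`. As drawn, from left to right, this step is a 1,3-dipolar cycloaddition of an azimine to an alkene.

Take the left side. In `CC(=O)[N-:1]/[N+:2](C)=[N:7]/C1CC1` you see a chain of three nitrogens. N1 at one end carries the acetyl group and the formal negative charge, N2 in the middle carries a methyl group and the formal positive charge, and N7 at the other end carries the cyclopropyl group and is drawn with a double bond to N2. And the partner? `C[CH:9]=[CH2:4]` is propene, with its double bond between C9 and C4: C9 bears a methyl group, and C4 is the methylene end.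

What is new on the right, in `CC(=O)[N:1]1[N:2](C)[N:7](C2CC2)[C@@H:9](C)[CH2:4]1`? N1-C4 is a new bond, joining the nitrogen with the acetyl group to the methylene end. N7-C9 is a new bond, joining the nitrogen with the cyclopropyl group to the carbon with the methyl group. Which bonds are gone? As drawn, no pair of atoms parts: N7-N2 drops to a single bond, and C9-C4 drops to a single bond. The product is one molecule with a five-membered ring of three nitrogens and two carbons, and it carries no formal charges. Its C9 is drawn with a defined configuration.

Throughout this class two molecules become one; the two reaction energies told here are taken between the separate, relaxed molecules of the two sides, as the product side's energy less the reactant side's; energies, geometries and harmonic frequencies alike come from B3LYP-D3(BJ)/def2-SVP, gas phase; free energies are for ideal gases at 298.15 K, each species at 1 atm. A correction of +20.1 kcal/mol leads from this step's reaction energy of -47.6 kcal/mol in electronic energy to -27.5 kcal/mol in free energy. +16.5 kcal/mol is the entropy term by itself: two freely moving molecules have become one, which trades translation and rotation for vibration; the rest of the correction, +3.6 kcal/mol, is zero-point energy and thermal enthalpy. Across all classes, over 22,021 computed steps in which two molecules become one (none larger than 28 non-hydrogen atoms), +18.1 kcal/mol is the median correction, and from +16.1 kcal/mol to +19.7 kcal/mol lie four in five; where no class is known, add 18.1 kcal/mol to the electronic reaction energy and keep a margin of 2.0 kcal/mol. That margin comes from the classes counted, most of them cycloadditions, and does not hold for every class: many steps that join two molecules add only about 15 kcal/mol. In this class by itself 232 steps are counted: a median correction of +19.0 kcal/mol, with four in five from +17.4 kcal/mol to +19.8 kcal/mol; this step's own correction lies over that range. Knowing the class sharpens the estimate: add 19.0 kcal/mol to the electronic reaction energy of a further step to reach the one in free energy, margin 1.6 kcal/mol (how far that range reaches from its median); a margin here is on the correction alone, not on the reaction energy's own accuracy. On this step, by the count of molecules alone, -47.6 kcal/mol plus 18.1 kcal/mol gives -29.5 kcal/mol, 2.0 kcal/mol from the computed -27.5 kcal/mol: inside the count's margin of 2.0 kcal/mol. By the class's median, -47.6 kcal/mol plus 19.0 kcal/mol, the estimate for this step is -28.6 kcal/mol: a gap of 1.1 kcal/mol to the computed -27.5 kcal/mol, inside the class's margin of 1.6 kcal/mol; of the two the class's rule lands nearer; a step beyond the end of the class's range that lies nearer the median can still lie inside the class's margin, which is that range's longer side.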